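Class, put yourself in the forecaster's seat. What could it see? The two structures, the bonds that change, the level, the medium and the question asked. What could it not see? Any number of the calculation. You start from the same drawing, `Clc1ccc(-[c:1]2ccc[c:10]([O:9][CH2:3][CH:4]=[CH2:8])[cH:6]2)cc1>>Clc1ccc([C:1]2=CC=C[C:10](=[O:9])[C@H:6]2[CH2:8][CH:4]=[CH2:3])cc1`. On the left stands an allyl ether of a benzene ring, and a chlorophenyl group sits on the same ring. Read the labels with care. O9 sits on C10 and carries the chain C3, C4, C8, with the double bond between C4 and C8. C6 is the ring carbon between C10 and C1, and C1 bears the chlorophenyl group.

Which bonds have to change? C6-C8 forms and O9-C3 breaks. C10-O9 and C3-C4 each rise to a double bond, and C4-C8, C6-C10 and C1-C6 each drop to a single bond. Six of the labelled atoms, O9, C3, C4, C8, C6 and C10, make up the ring of the transition state, in a boat shape, and C1 stands outside that ring.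

So what would you reason from there? The forecaster thought that the boat would eclipse the ends of the allyl group and the ring atoms. It expected this eclipsing to add to the barrier. It reasoned that the chlorophenyl group would stand beside the incoming allyl end, and that this would add a further penalty and lengthen the forming bond. The forecaster inferred a figure for the barrier from these costs. The forecaster mistakenly reasoned that donation from the ether oxygen into the ring would be lost as O9-C3 stretched, though the oxygen's π bonding to the ring in fact grows as that bond breaks. It expected that bond to be considerably elongated at the transition state. It expected C6-C8 to be the longer of the two. The forecaster concluded that the transition state should be central, since the old bond would be stretched and the new one partly made.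

Now to the calculation, and first to the height of the climb. One convention comes before any energy: energies are given in enthalpy at B3LYP-D3(BJ)/def2-SVP in the gas phase, unless something else is named, and a barrier is counted from the minimum at the reactant end of the path. For this rearrangement the calculation finds a 34.7 kcal/mol barrier in enthalpy above the minimum at the reactant end of the path at B3LYP-D3(BJ)/def2-SVP in the gas phase. The blind forecast of 37.5 kcal/mol for the barrier in enthalpy above the minimum at the reactant end of the path at B3LYP-D3(BJ)/def2-SVP in the gas phase came out 2.8 kcal/mol too high. And how do the two ends of the path compare? The computed profile has a 9.9 kcal/mol reaction energy in enthalpy between the minima at the two ends of the path at B3LYP-D3(BJ)/def2-SVP in the gas phase.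

What does the transition state look like? Take the new carbon-carbon bond, where you see C6-C8 measuring 1.57 Å at the product end of the path and C6-C8 measuring 2.26 Å at the transition state. The forecast of 2.28 Å for C6-C8 came out 0.02 Å too long, which counts as a hit. The bond to oxygen runs from O9-C3 measuring 1.42 Å at the reactant end of the path to O9-C3 measuring 2.18 Å at the transition state. The forecast of 1.98 Å for O9-C3 came out 0.20 Å too short.

Now for a second measure: the bond orders are of Wiberg's kind, in the IAO basis and the charges are IAO charges. On the ring side you see a bond order of 1.45 for C10-O9 at the transition state, a bond order of 1.18 for C6-C10 and a bond order of 1.24 for C1-C6. The allyl chain shows a bond order of 1.53 for C3-C4 and a bond order of 1.43 for C4-C8. What about the atoms of the breaking bond? Oxygen pairs a charge of -0.33 e on O9 at the reactant end of the path with a charge of -0.46 e on O9 at the transition state. At the chain end the calculation pairs a charge of -0.04 e on C3 at the reactant end of the path with a charge of -0.16 e on C3 at the transition state.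

Does the path pause anywhere on its way? The path has a single stage. How far, then, have the two main bonds come? The new bond has a bond order of 0.34 for C6-C8 at the transition state, and the old one has a bond order of 0.26 for O9-C3. C6-C8 has covered 36% of the way to its product bond order. O9-C3 has covered 72% of the way to its product bond order. At the transition state, O9-C3 is further along than C6-C8. On average the two forming and breaking bonds stand at 54% of their change in bond order at the transition state, and the calculation gives a synchronicity of 0.67 at the transition state. The blind forecast that the transition state would be central holds: this is a central transition state.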